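In `COC(=O)[C@:8]12[C@@H](C)[C@H](C=O)[C@H:4]([CH:5]=[CH:7]1)[O:9][C:2]2=O>>COC(=O)[C:8]1=[CH:7][CH:5]=[CH:4][C@@H](C=O)[C@@H]1C.O=[C:2]=[O:9]`, C8 is a quaternary carbon: it carries a methyl ester group and is joined to C7, to C2 and to a ring carbon bearing a methyl group. The next carbon along that ring bears an aldehyde group and is joined to C4. C4 holds one hydrogen and is joined to O9 and to C5. C5 and C7 each hold one hydrogen and are the two ends of the one carbon-carbon double bond in the ring. C2 is a carbonyl carbon joined to C8 and to O9, and these two atoms, C2 and O9, link C8 to C4 across the ring. The all-carbon ring of the reactant has six atoms.

Two bonds break: C8-C2 and C4-O9. C2 departs with both its oxygens as carbon dioxide, and O9-C2 rises to a double bond. In the ring left behind, C8-C7 rises to a double bond, C5-C4 rises to a double bond and C7-C5 drops to a single bond, which gives a carbon ring with two double bonds separated by that single bond.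

For this reaction's class there is a card (a summary in numbers, counted over reactions of one class), made from 42 reactions that we computed ourselves; as drawn, each is a retro-Diels-Alder loss of carbon dioxide from the bicyclic adduct of a 2-pyrone and an alkene; without exception they start from the adduct of a 2-pyrone and an (E)-1,2-disubstituted alkene. Electronic energies throughout, at ωB97M-V/def2-TZVP//B3LYP-D3(BJ)/def2-SVP in the gas phase; barriers are measured from the minimum at the reactant end of the path. The barriers on the card centre on a median of 38.3 kcal/mol and, for eight of ten, stay between 35.5 kcal/mol and 39.2 kcal/mol. As an estimate for a member left out, the median of the others has a mean absolute error of 1.2 kcal/mol; for 76% of the members it lies within two kcal/mol. The other members' median gives this reaction 38.3 kcal/mol. Computed, this reaction's barrier comes to 36.6 kcal/mol. Among the card's barriers this one lies inside the span that holds eight of ten. At 1.7 kcal/mol too high, the estimate's miss is larger than the card's mean error of 1.2 kcal/mol. At the saddle point, C8-C2: between 1.77 Å and 1.89 Å in eight of ten of the card's reactions, 1.79 Å by the card's estimate, 1.82 Å in the calculation; C4-O9: between 2.08 Å and 2.22 Å in eight of ten of the card's reactions, 2.18 Å by the card's estimate, 2.12 Å in the calculation.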